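Bonds to make and break, by atom label, all read off this step: `CC[C:8](=[CH2:6])[CH:3]=[O:2].C1[CH:1]=[CH:4]1>>CC[C:8]1=[CH:3][O:2][C@@H:4]2C[C@@H:1]2[CH2:6]1`. As drawn, from left to right, this step is a hetero-Diels-Alder reaction of a heterodiene with an alkene. Two bonds form, C6-C1 and O2-C4. No bond breaks outright as drawn: the other four bonds on the list change order.

The heterodiene `[CH2:6]=[C:8]([CH:3]=[O:2])CC` is an open chain of four atoms: O2, C3, C8, C6. O2 is the carbonyl oxygen, double-bonded to C3, an aldehyde carbon with one hydrogen. C3 is singly bonded to C8. C8 carries an ethyl group and is double-bonded to C6, a methylene end with two hydrogens. The ethyl group is the one substituent on that chain.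

The alkene `[CH:4]1=[CH:1]C1` is cyclopropene, a three-membered ring. C1 and C4 are joined by its double bond and each bears one hydrogen. The third ring atom is an unlabelled methylene carbon, and neither of its ring bonds is on the list of changes.

The methylene end C6 meets C1, and the oxygen O2 meets C4. C1-C4 drops to a single bond. C3-O2 drops to a single bond. C6-C8 drops to a single bond. C8-C3 rises to a double bond.

What is new in `CC[C:8]1=[CH:3][O:2][C@@H:4]2C[C@@H:1]2[CH2:6]1` is a six-membered ring holding the C8-C3 double bond and sharing C1-C4 with the three-membered ring. O2 now bridges C3 and C4, and C6 now bridges C8 and C1.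

In the calculation, the reacting atoms at the saddle point form a ring of six atoms, and the shape is exo.

Gas phase, electronic energies, barriers from the separated molecules; the geometries come from B3LYP-D3(BJ)/def2-SVP. This step's barrier is 12.0 kcal/mol at B3LYP-D3(BJ)/def2-SVP and 18.8 kcal/mol at ωB97M-V/def2-TZVP: it moves by +6.8 kcal/mol. Its class, 153 steps computed alike, has a median of +7.1 kcal/mol for that change, with eight of ten from +6.2 kcal/mol to +8.0 kcal/mol: this step lies inside that span. In eight of ten or more of these steps the class's median, added to the barrier at B3LYP-D3(BJ)/def2-SVP, gave the barrier at ωB97M-V/def2-TZVP to within 0.9 kcal/mol: on a next step of the class computed alike allow for that much. This step's own sum, 19.1 kcal/mol, misses its barrier at ωB97M-V/def2-TZVP by 0.3 kcal/mol: within the allowance.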